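`[H]/[N:8]=[N+:7](\[CH2-:9])[CH3:4]`

Note to self, starting from the drawing: N7 stands in the middle of `[H]/[N:8]=[N+:7](\[CH2-:9])[CH3:4]>>[H]/[N:8]=[N:7]\[CH2:9][CH3:4]`, holding a methyl group (C4), a methylene end (C9) and a double bond to N8, and N8 bears one hydrogen. In this step, as in every member of its class, a carbon-carbon bond forms and a carbon-nitrogen bond breaks; the members are steps that start from one molecule, all from a public data set and recomputed here. Of a structure only the changing bonds, and which of them have an atom in common, decide on membership; 10 non-hydrogen atoms is the largest member's size. The reactant carries two formal charges, plus on N7 and minus on C9. N7 has three heavy neighbours, namely C4, C9 and N8, while C9 and C4 each have N7 as their one heavy neighbour. C9 bears two hydrogens, C4 bears three. The drawing asks for one bond to break and one to form: C4-N7 breaks, and C9-C4 is the new bond. The methyl group moves from N7 over to C9, the atom right next door, within the one molecule. At the saddle point C4, N7 and C9 form a three-membered ring, and N8 lies outside it. The product is an open chain with an ethyl group on N7: C9 now bears C4, N7 has two heavy neighbours, and both formal charges are gone. The geometries come from B3LYP-D3(BJ)/def2-SVP; the barriers, electronic energies in the gas phase, count from the minimum at the reactant end of the path. The barrier of this step: 61.7 kcal/mol at B3LYP/def2-SVP; 61.6 kcal/mol at B3LYP-D3(BJ)/def2-SVP; the move, -0.1 kcal/mol. For that change the class's median is +0.3 kcal/mol over 155 steps computed alike; eight of ten lie between -0.3 kcal/mol and +0.8 kcal/mol; this step lies inside that span. The class's median move is small, +0.3 kcal/mol, so it is the allowance that counts; for a next step of this class computed alike, add the class's median to its barrier at B3LYP/def2-SVP and allow 0.6 kcal/mol either way for the barrier at B3LYP-D3(BJ)/def2-SVP: in the class itself that held for eight of ten or more of the steps. Left as it stands, this step's 61.7 kcal/mol at B3LYP/def2-SVP lies 0.1 kcal/mol from its barrier at B3LYP-D3(BJ)/def2-SVP; the sum with the median, 62.0 kcal/mol, is 0.4 kcal/mol off, within the allowance; here the barrier at B3LYP/def2-SVP taken as it is lies nearer than the sum. This step belongs to the 155 steps counted.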